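The bonds to be made and broken stand in `CCC[C:8]1=[CH:7][C@:4]2(C)[N:3]=[N:6][C@H:2]1[N:1]=[N:11]2>>CCC[c:8]1[cH:2][n:6][n:3][c:4](C)[cH:7]1.[N:1]#[N:11]`: C4-N11 and N1-C2 break, and no two atoms that are apart in the reactant end up joined. As drawn, from left to right, this step is a retro-Diels-Alder loss of dinitrogen from the bicyclic adduct of an azine and an alkyne. The reactant has C4 and C2 as its bridgeheads, and three bridges of two atoms each join them: the doubly bonded pair N11 and N1, the doubly bonded pair N3 and N6, and the doubly bonded carbons C7 and C8. C4 is bonded to N11, N3 and C7 and carries a methyl group; C2 is bonded to N1, N6 and C8 and carries a hydrogen. C8 bears the propyl group, and C7 a hydrogen. Both bridgeheads are drawn as stereocentres. With the two named bonds broken, the bridge of N1 and N11 leaves as dinitrogen, in which N11-N1 rises to a triple bond. What is new in the other product is a single ring of six atoms, four carbons and two adjacent nitrogens, with all six ring bonds drawn in one delocalised notation. C4 now has three neighbours, the methyl carbon, N3 and C7, and C2 has three, a hydrogen, N6 and C8. Both barriers start from the reactant at its lowest located minimum; B3LYP-D3(BJ)/def2-SVP is the level of geometries, harmonic frequencies and energies alike; the gas is ideal, 1 atm, 298.15 K; in this class one molecule passes through the saddle point. A free energy of activation holds more than the electronic barrier: the changes in zero-point energy and thermal enthalpy, and the entropy change times minus the temperature. In free energy the barrier of this step reads 0.3 kcal/mol, in electronic energy 1.2 kcal/mol: they differ by the correction, -0.9 kcal/mol. In the 53 steps counted for this class the median correction is -0.8 kcal/mol, four in five from -1.0 kcal/mol to -0.7 kcal/mol; this step's correction lies inside that range. Once 0.8 kcal/mol was taken off, the electronic barrier came within the margin, 0.2 kcal/mol, of the barrier in free energy in at least four of five counted steps; estimate a further step likewise. Tried on this step: 1.2 kcal/mol with 0.8 kcal/mol taken off comes to 0.4 kcal/mol; the calculation gives 0.3 kcal/mol: 0.1 kcal/mol off, inside the margin.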